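At the reactant end of the path, before any bond has started to change, the molecule in question is `COc1ccccc1-n1nc(C)oc1=O`, and with its atoms labelled the whole reaction is drawn as `COc1ccccc1-[n:7]1[n:6][c:4](C)[o:9][c:1]1=O>>COc1ccccc1[N-:7][N+:6]#[C:4]C.O=[C:1]=[O:9]`. As drawn, from left to right, this step is a loss of carbon dioxide from a 1,3,4-oxadiazol-2(3H)-one to a nitrile imine.

The reactant is built on a five-membered ring of two nitrogens, two carbons and one oxygen. Going round it from the nitrogen that carries the aryl group, the sequence runs N7, N6, C4, O9, C1 and back to N7. N7 bears a phenyl ring, and that phenyl ring carries a methoxy group on the carbon next to the one bound to N7. N6 carries no substituent; it is joined to N7 by a single bond and to C4 by a double bond. C4 bears a methyl group and is joined to O9 by a single bond. C1 bears an exocyclic carbonyl oxygen and stands between O9 and N7, so it is bonded to three heteroatoms.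

Two bonds of the ring break in this step, C4-O9 and N7-C1, and no new bond appears between separate atoms as drawn. Cutting those two bonds divides the ring into two fragments. One fragment is C1 with O9 and the carbonyl oxygen, which leaves as `O=[C:1]=[O:9]`. In it C1-O9 rises to a double bond, so C1 ends up with two double bonds to oxygen. The other fragment is `C[C:4]#[N+:6][N-:7]c1ccccc1OC`, an open chain running from the methyl group through C4 and N6 to N7. In it C4-N6 rises to a triple bond. Between N6 and N7 the drawing shows a single bond at both ends of the step.

The neighbours change as well. C4 starts with three, namely N6, O9 and the methyl carbon, and ends with two. N7 starts with three, namely N6, C1 and the phenyl carbon, and ends with two. The reactant is drawn without formal charges. In the nitrile imine N6 carries a formal positive charge and N7 a formal negative charge. The methyl group stays on C4 and the methoxyphenyl group stays on N7.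

Counted from the minimum at the reactant end of the path, the energies are electronic, at B3LYP-D3(BJ)/def2-SVP in the gas phase; how far a bond has come is measured by the share made of its change in Wiberg bond order from end to end of the path. 51.2 kcal/mol is the barrier, +35.9 kcal/mol the reaction energy. At the saddle point C4-O9 measures 2.32 Å (bond order 0.14) and N7-C1 measures 1.72 Å (bond order 0.56). 69%: so far, on the mean, the two breaking bonds have come at the saddle point; over 89 steps of the class, computed alike, the median is 70%, and the middle eight tenths run from 68% to 70%: this step lies at the lower edge of that span, within a point of its end. Of these steps the half with a reaction energy of +38.3 kcal/mol or under has its saddle points at a median of 70%, the other half at 69%: within a point of each other: in this class the two halves do not part; this step is of the less uphill half. The 154 classes computed alike, cut in three by their median reaction energies: in the most downhill third (-108.0 kcal/mol to -35.0 kcal/mol) the classes' saddle points lie at a median of 26%, in the middle third at 39%, in the third at the uphill end (-10.0 kcal/mol to +38.3 kcal/mol) at 51%; this step's class, at +38.3 kcal/mol, is of the last third; for related steps textbooks know this direction, the more downhill the earlier the saddle point, as the Hammond postulate. Over the steps of this step's class the bond in C4-O9's place is the further along at the saddle point in 99 of every 100, the one in N7-C1's place in 0; in 1 the two are level or no call can be made; in this step C4-O9 is the further along. On a next step of this step's class allow for 2 points to either side of the class's median: eight of ten or more of its steps lie within that.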